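On the left, `COc1ccccc1[C@@H](C)[CH:4]=[O+:9][BH3-:3]`, the reacting carbon C4 carries one hydrogen of its own and a double bond to O9, and O9 carries B3, which holds three hydrogens, H3 among them. The carbon next to C4 is a stereocentre bearing a hydrogen, a methyl group and a benzene ring, and that ring has a methoxy group on the ring carbon neighbouring the point of attachment. As drawn, O9 bears a formal plus charge and B3 a formal minus charge. On the right stands `COc1ccccc1[C@@H](C)[CH2:4][O:9][BH2:3]`. The step drawn here, read from left to right, is a hydride shift from boron to carbon in the Lewis adduct of a borane and a carbonyl compound. In this step H3 passes from B3 to C4: the B3-H3 bond breaks and the H3-C4 bond forms. The C4-O9 double bond drops to a single bond. On the right, C4 has two hydrogens, O9 and the stereocentre carbon as its partners. B3 there has two hydrogens and O9, and the structure carries no formal charge. The structures are the gas-phase ones throughout, and a solvent model is laid on them in single-point calculations; all barriers rest on electronic energies from B3LYP-D3(BJ)/def2-SVP; as its zero a barrier has the reactant at its lowest located minimum. For this step a barrier of 21.1 kcal/mol in a conductor-like polarizable continuum model of acetonitrile stands beside one of 21.7 kcal/mol in the SMD (solvation model based on density) continuum model of acetonitrile: the change of model shifts the barrier by +0.6 kcal/mol. In the class as counted, 257 steps, the shift of the barrier has +0.6 kcal/mol as its median and +0.3 kcal/mol to +0.8 kcal/mol as the span of eight in ten; this step, itself counted, lies within that span. When a further step of the class is taken up, add 0.6 kcal/mol to its barrier in the conductor-like model of acetonitrile to estimate the one in the SMD model of acetonitrile; that estimate has a margin of 0.3 kcal/mol, the span's greatest distance from the median; the margin takes up the spread of the shift: how near a continuum model comes to a real solvent is another matter. Put to this step, the rule gives 21.1 kcal/mol plus 0.6 kcal/mol, or 21.7 kcal/mol: to the tenth the barrier computed in the SMD model of acetonitrile; with nothing added the gap would be 0.6 kcal/mol.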